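Start with the ring of five atoms in which the bonds change, and take the step as drawn: `C[N-:3][N+:5]#[C:8]C(F)(F)F.C1COC([C:6]#[CH:4])O1>>C[n:3]1[n:5][c:8](C(F)(F)F)[cH:4][c:6]1C1OCCO1`. N3, N5 and C8 come from `C[N-:3][N+:5]#[C:8]C(F)(F)F`; C4 and C6 come from `[CH:4]#[C:6]C1OCCO1`. The step drawn here, read from left to right, is a 1,3-dipolar cycloaddition of a nitrile imine to an alkyne. What must happen in that ring? Two bonds form, C8-C4 and N3-C6, and a new ring closes. Now look at what the new ring carries in the product: N3 keeps its methyl group, C8 keeps the trifluoromethyl group, C4 keeps its hydrogen, and C6 keeps the ring with two oxygens.

So here are two questions for you. How high is the climb to the saddle point? And when somebody quotes the barrier, which of several correct numbers do they mean?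

To fix our ground, unless the sentence names something else, read every energy as electronic energy at ωB97M-V/def2-TZVP on geometries from B3LYP-D3(BJ)/def2-SVP in the gas phase and every barrier as measured from the complex of the two partners. On that footing the calculation gives a 10.0 kcal/mol barrier above the complex of the two partners, in electronic energy at ωB97M-V/def2-TZVP//B3LYP-D3(BJ)/def2-SVP in the gas phase. What happens with zero-point energy? You arrive at a 9.9 kcal/mol barrier above the complex of the two partners, in electronic energy with zero-point energy at ωB97M-V/def2-TZVP//B3LYP-D3(BJ)/def2-SVP in the gas phase. Seen as a shift, going from electronic energy to electronic energy with zero-point energy at B3LYP-D3(BJ)/def2-SVP in the gas phase moves the barrier, counted from the complex of the two partners, by 0.1 kcal/mol: the two values count as about the same. And enthalpy? Here the step has a 9.0 kcal/mol barrier above the complex of the two partners, in enthalpy at ωB97M-V/def2-TZVP//B3LYP-D3(BJ)/def2-SVP in the gas phase.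

Free energy is the next kind, and for it the step shows a 13.1 kcal/mol barrier above the complex of the two partners, in free energy (harmonic, 1 atm) at ωB97M-V/def2-TZVP//B3LYP-D3(BJ)/def2-SVP in the gas phase. Put as a difference, going from electronic energy to free energy (harmonic, 1 atm) at B3LYP-D3(BJ)/def2-SVP in the gas phase raises the barrier, counted from the complex of the two partners, by 3.1 kcal/mol.

What about the soft vibrations? The treatment of low modes after Grimme gives each vibration an entropy between that of a harmonic oscillator and that of a free rotor, closer to the rotor the softer the vibration, while zero-point energy and enthalpy stay harmonic. With that treatment you find an 11.6 kcal/mol barrier above the complex of the two partners, in free energy (low modes after Grimme, 1 atm) at ωB97M-V/def2-TZVP//B3LYP-D3(BJ)/def2-SVP in the gas phase. As a shift, going from electronic energy to free energy (low modes after Grimme, 1 atm) at B3LYP-D3(BJ)/def2-SVP in the gas phase raises the barrier, counted from the complex of the two partners, by 1.6 kcal/mol.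

Now change the standard state. The harmonic treatment then gives a 13.1 kcal/mol barrier above the complex of the two partners, in free energy (harmonic, 1 M) at ωB97M-V/def2-TZVP//B3LYP-D3(BJ)/def2-SVP in the gas phase. Grimme's treatment gives an 11.6 kcal/mol barrier above the complex of the two partners, in free energy (low modes after Grimme, 1 M) at ωB97M-V/def2-TZVP//B3LYP-D3(BJ)/def2-SVP in the gas phase.

Where does the step lead? It ends at `Cn1nc(C(F)(F)F)cc1C1OCCO1`. The step shows a reaction energy of -113.6 kcal/mol between the minima at the two ends of the path, in electronic energy at B3LYP-D3(BJ)/def2-SVP in the gas phase. The step also has a reaction energy of -116.3 kcal/mol between the minima at the two ends of the path, in electronic energy at ωB97M-V/def2-TZVP//B3LYP-D3(BJ)/def2-SVP in the gas phase.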